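`Fc1cccc(/[C:1]([CH3:8])=[CH:7]/[CH:3]=[O:4])c1`

A: The methyl carbon C8 sits on C1, and C1 also bears a phenyl ring with a fluorine on it. C1 is double-bonded to C7, C7 is joined to C3, and C3 is the carbonyl carbon, with O4 as its oxygen. H8 is one of the three hydrogens on C8.

B: Show me the step as drawn.

A: Here it is: `Fc1cccc(/[C:1]([CH3:8])=[CH:7]/[CH:3]=[O:4])c1>>Fc1cccc([C:1](=[CH2:8])/[CH:7]=[CH:3]\[OH:4])c1`.

B: Which bonds change?

A: H8-C8 breaks and H8-O4 forms. Along the chain of heavy atoms, C8-C1 rises to a double bond, C1-C7 drops to a single bond, C7-C3 rises to a double bond and C3-O4 drops to a single bond. The hydrogen passes from one end of that chain to the other.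

B: What do we call it?

A: The step drawn here, read from left to right, is a [1,5] sigmatropic shift of hydrogen from a methyl group, cis to the carbonyl group, to the oxygen of an enone or enal, giving a dienol.

B: Where do the geometries come from?

A: The saddle point and the minima on both sides were optimised at B3LYP-D3(BJ)/def2-SVP in gas phase. Each other level here is a single point on those geometries.

B: Then two questions stay open. How high is the barrier at the geometry's own level, and by how much does the number differ at each of the others?

A: Take the geometry's own level. Energies are given in electronic energy at B3LYP-D3(BJ)/def2-SVP in the gas phase, unless something else is named, and a barrier is counted from the reactant at its lowest located minimum. The step faces a barrier of 26.3 kcal/mol at B3LYP-D3(BJ)/def2-SVP in the gas phase, in electronic energy, above the reactant at its lowest located minimum. Reactant and product come with an 8.9 kcal/mol reaction energy at B3LYP-D3(BJ)/def2-SVP in the gas phase, in electronic energy, between the reactant and the product, each at its lowest located minimum.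

B: Keep the structures and take B3LYP-D3(BJ)/def2-TZVP. What comes out?

A: Here the step faces a barrier of 27.0 kcal/mol at B3LYP-D3(BJ)/def2-TZVP//B3LYP-D3(BJ)/def2-SVP in the gas phase, in electronic energy, above the reactant at its lowest located minimum. Reactant and product here come with a 7.9 kcal/mol reaction energy at B3LYP-D3(BJ)/def2-TZVP//B3LYP-D3(BJ)/def2-SVP in the gas phase, in electronic energy, between the reactant and the product, each at its lowest located minimum. In electronic energy in the gas phase, the change from B3LYP-D3(BJ)/def2-SVP to B3LYP-D3(BJ)/def2-TZVP//B3LYP-D3(BJ)/def2-SVP moves the barrier, counted from the reactant at its lowest located minimum, by 0.7 kcal/mol, which counts as about the same.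

B: And M06-2X/6-31G(d), on those same structures?

A: There the step faces a barrier of 30.6 kcal/mol at M06-2X/6-31G(d)//B3LYP-D3(BJ)/def2-SVP in the gas phase, in electronic energy, above the reactant at its lowest located minimum. Reactant and product there come with a 10.9 kcal/mol reaction energy at M06-2X/6-31G(d)//B3LYP-D3(BJ)/def2-SVP in the gas phase, in electronic energy, between the reactant and the product, each at its lowest located minimum. In electronic energy in the gas phase, the change from B3LYP-D3(BJ)/def2-SVP to M06-2X/6-31G(d)//B3LYP-D3(BJ)/def2-SVP raises the barrier, counted from the reactant at its lowest located minimum, by 4.3 kcal/mol.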